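`CCO[C@H:9]1[CH2:5][C:7](OC)=[N:3]1`

The bonds at stake are C5-C9, C5-C7, N3-C9 and C7-N3, in the reaction `CCO[C@H:9]1[CH2:5][C:7](OC)=[N:3]1>>CCO/[CH:9]=[N:3]/[C:7](OC)=[CH2:5]`. The step drawn here, read from left to right, is a four-electron ring opening of a 1-azetine. The reactant is a four-membered ring of one nitrogen and three carbons, and its atoms run N3, C7, C5, C9 and back to N3. N3 carries nothing beyond its two ring bonds: a double bond to C7 and a single bond to C9. C7 bears a methoxy group, and C5 is a methylene group with two hydrogens, lying between C7 and C9. C9 bears an ethoxy group and one hydrogen, and it is a stereocentre with a defined configuration as drawn. The two alkoxy groups therefore stand on the two ring carbons that flank nitrogen: one on the doubly bonded carbon, the other on the saturated carbon. Of the four ring bonds, one is lost outright. C5-C9 breaks, the link between the methylene group and the carbon with the ethoxy group. No bond to either oxygen changes, and no hydrogen moves from one atom to another. The ring is gone in the product, an open chain of the four former ring atoms. C5-C7 rises to a double bond, which makes C5 a terminal methylene group on the methoxy-bearing C7. N3-C9 rises to a double bond, drawn with the ethoxy group and C7 on opposite sides, and C9 is a stereocentre no longer. C7-N3 drops to a single bond, and this bond now joins the two double bonds through nitrogen. Geometries from B3LYP-D3(BJ)/def2-SVP; on them electronic energies in the gas phase, barriers from the reactant at its lowest located minimum. 24.4 kcal/mol at B3LYP/def2-SVP, 23.3 kcal/mol at B3LYP-D3(BJ)/def2-SVP: this step's barrier moves by -1.1 kcal/mol between the two. In its class, 328 steps computed alike, the same change comes to -0.3 kcal/mol in the median and to between -1.3 kcal/mol and +0.3 kcal/mol in eight of ten: this step lies inside that span. Between B3LYP/def2-SVP and B3LYP-D3(BJ)/def2-SVP the class's median move is small, -0.3 kcal/mol: on a next step of this class computed alike it is the allowance that counts: 1.0 kcal/mol around the barrier at B3LYP/def2-SVP with the median added, as in eight of ten or more of these steps. Tried on this step: 24.1 kcal/mol expected, 23.3 kcal/mol found at B3LYP-D3(BJ)/def2-SVP: off by 0.8 kcal/mol, inside the allowance.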